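Two bonds have to be made in `O=[C:8]=[C:1](Cl)Cl.COC(=O)C[C:4]#[C:2]C>>COC(=O)C[C:4]1=[C:2](C)[C:8](=O)[C:1]1(Cl)Cl`: C1-C4 and C8-C2. Along the way C1-C8 drops to a single bond and C2-C4 drops to a double bond. The product, `COC(=O)C[C:4]1=[C:2](C)[C:8](=O)[C:1]1(Cl)Cl`, holds a four-membered ring. As drawn, from left to right, this step is a [2+2] cycloaddition of a ketene with an alkyne to a cyclobutenone. Partner A is `O=[C:8]=[C:1](Cl)Cl`, which bears C1 and C8, and partner B is `C[C:2]#[C:4]CC(=O)OC`, which bears C2 and C4.

Now look at what sits on the reacting carbons. C1 carries two chlorines, and C8 carries the oxygen. On the other side, C2 carries a methyl group, and C4 carries a methylene group bearing the ester. So the two ends of each molecule are dressed quite differently, and that leaves a few questions to take in turn. How long are the new bonds at the saddle point? Does one of them get there ahead of the other? Which partner supplies the electrons? What does each partner pay to bend into shape, and how high is the climb?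

Start with the geometry. The optimised saddle point has C1-C4 at 2.77 Å and C8-C2 at 1.77 Å at the transition state. The same two bonds end up as C1-C4 measuring 1.51 Å at the product end of the path and C8-C2 measuring 1.49 Å.

Distances alone are hard to compare, so bond orders help. Charges are IAO charges and bond orders are Wiberg bond orders in the IAO basis, at B3LYP-D3(BJ)/def2-SVP. Which of the two new bonds has come further? At the transition state, C8-C2 is further along than C1-C4. In numbers, C1-C4 stands at 10% of its change in bond order at the transition state, while C8-C2 stands at 51% of its change in bond order. And where on the path does this point lie? This is an early transition state.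

Next, the electrons. Which direction of flow do the frontier orbitals pick out? The gap from the HOMO of partner A to the LUMO of partner B at B3LYP-D3(BJ)/def2-SVP, 6.7 eV, is larger than the gap from the HOMO of partner B to the LUMO of partner A at B3LYP-D3(BJ)/def2-SVP, 4.3 eV. The charge on the carbon that is being attacked is worth a look as well: the path starts with 0.43 e on C8 at the reactant end of the path and reaches 0.31 e on C8 at the transition state.

Then the energy, which is what a synthetic chemist wants in the end. The setting, unless another is named: electronic energy, ωB97M-V/def2-TZVP//B3LYP-D3(BJ)/def2-SVP, the gas phase, with a barrier measured from the complex of the two partners. What does the bending cost each partner? The electronic distortion energy of partner B at B3LYP-D3(BJ)/def2-SVP in the gas phase, 8.6 kcal/mol, is smaller than that of partner A, 27.2 kcal/mol. On the other side of the ledger stands an electronic interaction energy of -30.4 kcal/mol between the two distorted partners at the transition state at B3LYP-D3(BJ)/def2-SVP in the gas phase. For the step as a whole, the calculation gives a 19.3 kcal/mol barrier at ωB97M-V/def2-TZVP//B3LYP-D3(BJ)/def2-SVP in the gas phase, in electronic energy, above the complex of the two partners. Where does the step end? It closes with a -52.0 kcal/mol reaction energy at ωB97M-V/def2-TZVP//B3LYP-D3(BJ)/def2-SVP in the gas phase, in electronic energy, between the minima at the two ends of the path.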